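Read from the drawn structures, the diene `[CH2:8]=[CH:7][C:4](=[CH2:1])Br` carries a bromine atom on C4, an inner carbon of its four-carbon chain, while its two ends, C1 and C8, are plain methylene groups. The alkene `[CH2:2]=[C:9](F)C(=O)OC` bears both a fluorine atom and a methyl ester group on C9; its other end, C2, is again a methylene group. The labelled equation is `Br[C:4]([CH:7]=[CH2:8])=[CH2:1].COC(=O)[C:9](F)=[CH2:2]>>COC(=O)[C@@:9]1(F)[CH2:8][CH:7]=[C:4](Br)[CH2:1][CH2:2]1`.

Two new bonds close the ring: C8-C9 forms and C1-C2 forms. C8-C7, C4-C1 and C9-C2 each drop to a single bond, and C7-C4 rises to a double bond. The product `COC(=O)[C@@:9]1(F)[CH2:8][CH:7]=[C:4](Br)[CH2:1][CH2:2]1` is a cyclohexene in which bromine stands on the new double bond and C9 has become a stereocentre holding fluorine and the ester group. At the transition state the reacting atoms form a ring of six atoms, the diene is s-cis, and the approach located is the exo one.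

How high is the barrier of this one saddle point, and what does that phrase denote? An answer requires a convention. Throughout this discussion, energies are given in electronic energy at ωB97M-V/def2-TZVP//B3LYP-D3(BJ)/def2-SVP in the gas phase, unless something else is named, and a barrier is counted from the separated molecules. On that convention the optimised saddle point corresponds to an 18.6 kcal/mol barrier in electronic energy above the separated molecules at ωB97M-V/def2-TZVP//B3LYP-D3(BJ)/def2-SVP in the gas phase.

From where is the count taken? The two partners also form a complex, which is a starting point of its own. Taken from there, the same saddle point stands for a 20.6 kcal/mol barrier in electronic energy above the complex of the two partners at ωB97M-V/def2-TZVP//B3LYP-D3(BJ)/def2-SVP in the gas phase. How far apart do the two starting points lie? As the calculation has it, counted from the complex of the two partners the barrier in electronic energy at B3LYP-D3(BJ)/def2-SVP in the gas phase is 3.3 kcal/mol higher than counted from the separated molecules. Keep basis-set superposition in mind: with a double-zeta basis, partners that sit close use each other's basis functions, so the complex and the saddle point both come out a few kcal/mol too low relative to the separated molecules.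

What do other levels return for unchanged geometries? Side by side, the barrier in electronic energy above the separated molecules in the gas phase, always with the saddle point and the minima on both sides as optimised at B3LYP-D3(BJ)/def2-SVP, comes to 11.6 kcal/mol at B3LYP-D3(BJ)/def2-SVP, 12.4 kcal/mol at PBE0-D3(BJ)/def2-TZVP, 15.8 kcal/mol at ωB97X-D/def2-SVP, 19.0 kcal/mol at ωB97X-D/def2-TZVP and 18.6 kcal/mol at ωB97M-V/def2-TZVP. How does each of them shift the number? In the calculation, set against B3LYP-D3(BJ)/def2-SVP, PBE0-D3(BJ)/def2-TZVP//B3LYP-D3(BJ)/def2-SVP moves the barrier, counted from the separated molecules, by 0.8 kcal/mol, which counts as about the same, both in electronic energy in the gas phase. Next in the series, set against B3LYP-D3(BJ)/def2-SVP, ωB97X-D/def2-SVP//B3LYP-D3(BJ)/def2-SVP raises the barrier, counted from the separated molecules, by 4.2 kcal/mol, both in electronic energy in the gas phase. Finally, set against B3LYP-D3(BJ)/def2-SVP, ωB97X-D/def2-TZVP//B3LYP-D3(BJ)/def2-SVP raises the barrier, counted from the separated molecules, by 7.4 kcal/mol, both in electronic energy in the gas phase.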